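`C[S@:2](=[O:4])[S:3][CH:5](c1ccoc1)c1ccoc1`

A: The ring in which the bonds change has five atoms at the saddle point: S2, S3, C5, H5 and O4. The reaction as drawn is `C[S@:2](=[O:4])[S:3][CH:5](c1ccoc1)c1ccoc1>>C[S:2][OH:4].c1cc([C:5](c2ccoc2)=[S:3])co1`.

B: Read the left side for me. What is bonded to what?

A: S2 carries a methyl group, O4 and S3. S3 is joined to C5, and C5 carries H5 and two furan rings.

B: And which bonds change?

A: H5-O4 forms, H5-C5 breaks and S3-S2 breaks. C5-S3 rises to a double bond and S2-O4 drops to a single bond. As drawn, from left to right, this step is a syn elimination of a thiosulfinate over five centres, giving a thiocarbonyl compound and a sulfenic acid.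

B: Where does each fragment end up?

A: O4 carries the former H5 in the sulfenic acid `CSO`. S3 stays on C5 in the thiocarbonyl compound `S=C(c1ccoc1)c1ccoc1`.

B: Where does the geometry come from?

A: The saddle point and the minima on both sides were optimised at B3LYP-D3(BJ)/def2-SVP. Every other level is a single point on those structures.

B: Then two questions are open. How high is the barrier at each level? And how far does each level stand from the geometry's own?

A: For the energies, unless the sentence names something else, read every energy as electronic energy at B3LYP-D3(BJ)/def2-SVP in the gas phase and every barrier as measured from the reactant at its lowest located minimum. The step has a 13.4 kcal/mol barrier at B3LYP-D3(BJ)/def2-SVP in the gas phase, in electronic energy, above the reactant at its lowest located minimum.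

B: Now the other levels, one by one.

A: The calculation gives a 16.8 kcal/mol barrier at B3LYP-D3(BJ)/6-31G(d)//B3LYP-D3(BJ)/def2-SVP in the gas phase, in electronic energy, above the reactant at its lowest located minimum. Next comes a 22.9 kcal/mol barrier at M06-2X/def2-TZVP//B3LYP-D3(BJ)/def2-SVP in the gas phase, in electronic energy, above the reactant at its lowest located minimum. The remaining level brings a 21.1 kcal/mol barrier at PBE0-D3(BJ)/def2-TZVP//B3LYP-D3(BJ)/def2-SVP in the gas phase, in electronic energy, above the reactant at its lowest located minimum.

B: What about the two sides of the reaction, in the same order?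

A: The step has a reaction energy of 5.8 kcal/mol at B3LYP-D3(BJ)/def2-SVP in the gas phase, in electronic energy, between the separate, relaxed molecules of the two sides. Beside it stands a reaction energy of 5.9 kcal/mol at B3LYP-D3(BJ)/6-31G(d)//B3LYP-D3(BJ)/def2-SVP in the gas phase, in electronic energy, between the separate, relaxed molecules of the two sides. Next comes a reaction energy of 10.4 kcal/mol at M06-2X/def2-TZVP//B3LYP-D3(BJ)/def2-SVP in the gas phase, in electronic energy, between the separate, relaxed molecules of the two sides. The remaining level brings a reaction energy of 16.7 kcal/mol at PBE0-D3(BJ)/def2-TZVP//B3LYP-D3(BJ)/def2-SVP in the gas phase, in electronic energy, between the separate, relaxed molecules of the two sides.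

B: Back to the barrier. How far does each level stand from the geometry's own?

A: With B3LYP-D3(BJ)/def2-SVP as the reference, B3LYP-D3(BJ)/6-31G(d)//B3LYP-D3(BJ)/def2-SVP gives a barrier, counted from the reactant at its lowest located minimum, that is 3.4 kcal/mol higher, in electronic energy in the gas phase.

B: The next one?

A: With B3LYP-D3(BJ)/def2-SVP as the reference, M06-2X/def2-TZVP//B3LYP-D3(BJ)/def2-SVP gives a barrier, counted from the reactant at its lowest located minimum, that is 9.5 kcal/mol higher, in electronic energy in the gas phase.

B: And the last?

A: With B3LYP-D3(BJ)/def2-SVP as the reference, PBE0-D3(BJ)/def2-TZVP//B3LYP-D3(BJ)/def2-SVP gives a barrier, counted from the reactant at its lowest located minimum, that is 7.7 kcal/mol higher, in electronic energy in the gas phase.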